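Read off the drawing: in `O=[C:5]=[CH2:8].c1coc([C:3]#[CH:2])c1>>O=[C:5]1[CH2:8][CH:2]=[C:3]1c1ccco1` the ketene carbon C5 carries the oxygen and its double bond to C8, C8 is a bare methylene end with two hydrogens, C2 is the terminal alkyne carbon with one hydrogen, and C3 carries the furan ring, attached through the ring carbon next to the furan oxygen. As drawn, from left to right, this step is a [2+2] cycloaddition of a ketene with an alkyne to a cyclobutenone.

Note the partners. The ketene `[CH2:8]=[C:5]=O` has three heavy atoms in a row: oxygen, C5, C8, joined by two double bonds. The alkyne `[CH:2]#[C:3]c1ccco1` has its triple bond between C2 and C3, with the furan ring directly on C3. Two bonds form, both between the two molecules. C8-C2 is one new bond: the methylene end of the ketene joins the terminal alkyne carbon. C5-C3 is the other new bond: the carbon bearing oxygen joins the carbon bearing the furan ring. Keep this pairing straight when redrawing it. C8-C5 drops to a single bond, and the double bond from C5 to oxygen stays as drawn. The triple bond C3-C2 becomes a double bond. No hydrogen moves: C8 keeps its two, C2 keeps its one. The furan ring stays intact as drawn, and none of its bonds is among the changes. New in `O=[C:5]1[CH2:8][CH:2]=[C:3]1c1ccco1` is the four-membered ring of carbons, a ketone at C5, with the furan ring on the alkene carbon C3 right next to it.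

On geometries from B3LYP-D3(BJ)/def2-SVP throughout: electronic energies in the gas phase, with barriers from the separated molecules. This step's barrier reads 32.7 kcal/mol at M06-2X/def2-TZVP and 31.2 kcal/mol at ωB97M-V/def2-TZVP, a move by -1.5 kcal/mol. Of its class 70 steps are computed alike: for them that move has a median of -0.8 kcal/mol, and eight of ten lie between -1.5 kcal/mol and +0.3 kcal/mol: this step lies at the lower edge of that span. For a next step of this class computed alike: add the class's median to the barrier at M06-2X/def2-TZVP and allow for 1.1 kcal/mol: in eight of ten or more of these steps the sum lay that near the barrier at ωB97M-V/def2-TZVP. For this step too the sum came within the allowance: 31.9 kcal/mol, 0.7 kcal/mol from its barrier at ωB97M-V/def2-TZVP; taken as it is, the barrier at M06-2X/def2-TZVP misses that at ωB97M-V/def2-TZVP by 1.5 kcal/mol; this step is itself among the 70 steps counted.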